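The forecaster saw the two structures, the bonds that change, the level and the medium; it saw no energy, no length and no bond order from the calculation. The reaction before it was `C1CC1[N+:6](=[CH2:8])[O-:1].CO/[CH:7]=[CH:3]/C#N>>CO[C@H:7]1[CH2:8][N:6](C2CC2)[O:1][C@@H:3]1C#N`. As drawn, from left to right, this step is a 1,3-dipolar cycloaddition of a nitrone to an alkene. Partner A is `[CH2:8]=[N+:6]([O-:1])C1CC1`, which bears O1, N6 and C8, and partner B is `CO/[CH:7]=[CH:3]/C#N`, which bears C3 and C7.

In partner A, N6 carries a cyclopropyl group and is joined to O1 and, by a double bond, to the methylene carbon C8; N6 bears the formal positive charge and O1 the negative one. In partner B, a double bond joins C7, which bears the methoxy group, to C3, which bears the cyano group. Two bonds form, C8-C7 and O1-C3, and a five-membered ring closes from C8, C7, C3, O1 and N6. C8-N6 drops to a single bond, and C7-C3 drops to a single bond as well.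

From these structures the forecaster reasoned that the methoxy and cyano groups would polarise the double bond. It mistook C8 for the nucleophilic end, which in a nitrone is the oxygen, and reasoned that C7 would be the carbon best able to accept electron density from C8. The forecaster concluded that this interaction should lead the bond formation. C8-C7 should be the shorter and more developed bond at the transition state, and O1-C3 should lag and stay noticeably longer. The forecaster thought that the unsubstituted end at C8 would engage early. The forecaster guessed a length for each of the two bonds on that picture. The forecaster judged that bond formation would place the transition state in the central region of the path. The forecaster reasoned that the methoxy group would make partner B less reactive because it would raise the cost of disrupting conjugation. The forecaster guessed a figure for the barrier above the complex of the two partners from this reasoning.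

The path has a single stage, and the saddle point on it carries a single imaginary frequency of 425i cm-1. The optimised structure has C8-C7 at 1.88 Å at the transition state. The forecast of 2.18 Å for C8-C7 turned out 0.30 Å too long. This bond ends at C8-C7 at 1.54 Å at the product end of the path. The other new bond stands at O1-C3 at 2.33 Å at the transition state. The forecast of 2.33 Å for O1-C3 turned out exactly right, which counts as a hit. It ends at O1-C3 at 1.43 Å at the product end of the path.

How far have the bonds come at the saddle point? Charges are IAO charges and bond orders are Wiberg bond orders in the IAO basis, at B3LYP-D3(BJ)/def2-SVP. Across the closing ring the calculation shows a bond order of 0.57 for C8-C7 at the transition state and a bond order of 0.26 for O1-C3. The three bonds of the old framework stand at a bond order of 1.23 for C8-N6, a bond order of 1.29 for C7-C3 and a bond order of 1.30 for N6-O1. Measured against the whole path, C8-C7 has made 60% of its change in bond order, and O1-C3 has made 27% of its change in bond order. On average the two forming bonds stand at 43% of their change in bond order, alongside a synchronicity of 0.63 at the transition state. As to the place of the saddle point on the path, the blind forecast that the transition state would be central holds: the transition state is central. In the motion across the saddle point, of the stretching of the two forming bonds in the imaginary mode, C8-C7 makes up 85%.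

The energies come next. The setting, unless another is named: electronic energy, ωB97M-V/def2-TZVP//B3LYP-D3(BJ)/def2-SVP, the gas phase, with a barrier measured from the complex of the two partners. This step's numbers are for its endo transition state, which lies above the exo one. What passes between the partners? The gap from the HOMO of partner B to the LUMO of partner A at B3LYP-D3(BJ)/def2-SVP, 6.3 eV, is larger than the gap from the HOMO of partner A to the LUMO of partner B at B3LYP-D3(BJ)/def2-SVP, 5.2 eV. In the computed structure, partner A has given up 0.11 e of charge at the transition state, and partner B has taken up 0.11 e of charge at the transition state.

The cost of reaching the saddle point has its own parts. Bending the partners takes 16.3 kcal/mol of electronic energy to distort partner A into its transition-state shape at B3LYP-D3(BJ)/def2-SVP in the gas phase and 18.0 kcal/mol of electronic energy to distort partner B into its transition-state shape at B3LYP-D3(BJ)/def2-SVP in the gas phase, set against an electronic interaction energy of -21.1 kcal/mol between the two distorted partners at the transition state at B3LYP-D3(BJ)/def2-SVP in the gas phase. Next comes a barrier of 13.2 kcal/mol in electronic energy above the separated molecules at B3LYP-D3(BJ)/def2-SVP in the gas phase. The same structures give a barrier of 23.9 kcal/mol in electronic energy above the complex of the two partners at B3LYP-D3(BJ)/def2-SVP in the gas phase. The depth of the complex is no sharp number here: in a double-zeta basis close partners borrow each other's basis functions, and that lowers both the complex and the transition state by a few kcal/mol against the separated molecules. Continuum media enter here. At B3LYP-D3(BJ)/def2-SVP, in electronic energy, the SMD (solvation model based on density) continuum model of toluene in place of the gas phase raises the barrier, counted from the separated molecules, by 1.1 kcal/mol. At B3LYP-D3(BJ)/def2-SVP, in electronic energy, the SMD (solvation model based on density) continuum model of acetonitrile in place of the gas phase raises the barrier, counted from the separated molecules, by 1.3 kcal/mol.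

The overall balance of the step is a reaction energy that comes to -8.7 kcal/mol in electronic energy between the minima at the two ends of the path at ωB97M-V/def2-TZVP//B3LYP-D3(BJ)/def2-SVP in the gas phase. For the climb itself, one functional yields a barrier of 29.3 kcal/mol in electronic energy above the complex of the two partners at M06-2X/def2-TZVP//B3LYP-D3(BJ)/def2-SVP in the gas phase. Another yields a barrier of 28.7 kcal/mol in electronic energy above the complex of the two partners at ωB97X-D/def2-TZVP//B3LYP-D3(BJ)/def2-SVP in the gas phase. The final entry is a barrier of 28.6 kcal/mol in electronic energy above the complex of the two partners at ωB97M-V/def2-TZVP//B3LYP-D3(BJ)/def2-SVP in the gas phase. The blind forecast of 13.5 kcal/mol for the barrier in electronic energy above the complex of the two partners at ωB97M-V/def2-TZVP//B3LYP-D3(BJ)/def2-SVP in the gas phase turned out 15.1 kcal/mol too low.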